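`CC[C:4](=[CH2:2])[CH:7]=[O:3].C1C[CH:1]=[CH:5]1>>CC[C:4]1=[CH:7][O:3][C@H:1]2CC[C@H:5]2[CH2:2]1`

`Cl[C:4](=[CH2:2])[CH:7]=[O:3].C1C[CH:1]=[CH:5]1>>Cl[C:4]1=[CH:7][O:3][C@@H:1]2CC[C@@H:5]2[CH2:2]1`

The pair shown is made of two reactions of a single class: from left to right as drawn, a hetero-Diels-Alder reaction of a heterodiene with an alkene each time.

Cyclobutene stands on the left-hand side of both the ethyl member and the chloro member, with its double bond between C1 and C5. Beside it stands a heterodiene with the chain C2, C4, C7, O3, in which C2-C4 and C7-O3 are the double bonds. The right-hand side of each reaction is a single bicyclic molecule: a six-membered ring of O3, C1, C5, C2, C4 and C7, fused along C1-C5 to the four-membered ring. Two bonds are new on that side: C2-C5 forms and O3-C1 forms. C2-C4 drops to a single bond, C7-O3 drops to a single bond, and C1-C5 drops to a single bond. C4-C7 rises to a double bond. The one group that is changed stands on C4: an ethyl group in the ethyl member, a chlorine atom in the chloro member. It stands there on both sides, directly on an atom whose bonds change, C2-C4 and C4-C7 both ending at C4. Neither new bond ends at C4, though C2, one end of C2-C5, is its neighbour.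

Lower means more negative or less positive, and a lower member is named only where the two differ by more than 1.0 kcal/mol; gas phase and electronic energy are common to the four reaction energies; reactants and products keep the structures optimised at B3LYP-D3(BJ)/def2-SVP, at whichever level their energy is computed; for both members the reaction energy is taken between the separate, relaxed molecules of the two sides, right-hand side less left-hand side.

At M06-2X/def2-TZVP the ethyl member shows a reaction energy of -33.9 kcal/mol, the chloro member one of -38.4 kcal/mol; the difference comes to 4.5 kcal/mol, and the lower value belongs to the chloro member.

The reaction energies at ωB97M-V/def2-TZVP are -33.7 kcal/mol (the ethyl member) and -37.6 kcal/mol (the chloro member); the difference comes to 3.9 kcal/mol, and the lower value belongs to the chloro member.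

The chloro member's reaction energy less the ethyl member's equals the energy of an exchange on paper, in which the chloro member's reaction runs forwards and the ethyl member's backwards.

The ethyl member's reaction energy shifts by +0.2 kcal/mol between M06-2X/def2-TZVP and ωB97M-V/def2-TZVP; the chloro member's shifts by +0.8 kcal/mol: the difference goes from -4.5 kcal/mol to -3.9 kcal/mol, a change of 0.6 kcal/mol.

From 141 reactions of this class 112 pairs were formed and counted: the median shift of a reaction energy is 0.5 kcal/mol in size, the median change of a difference 0.3 kcal/mol; eight in ten differences change by 0.5 kcal/mol or less; 85 pairs can be ranked at M06-2X/def2-TZVP, and at ωB97M-V/def2-TZVP the ranking is unchanged in 80, reversed in none and lost, as too close, in 5; this pair was itself counted.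

For a pair of the class that was not counted, carry the difference at M06-2X/def2-TZVP over unchanged; eight times out of ten the difference at ωB97M-V/def2-TZVP lies within 0.5 kcal/mol of that; in 80 of the 85 ranked pairs the lower member stays the same; for a single reaction energy the median shift is 0.5 kcal/mol, above the difference's 0.3 kcal/mol yet under two times that; what is measured is the change of level, not the error of either level.

Held against that rule, this pair's difference changes by 0.6 kcal/mol, outside the rule's 0.5 kcal/mol; the ranking is the same both times: the chloro member lies lower at M06-2X/def2-TZVP and at ωB97M-V/def2-TZVP.

How often such an estimate holds was counted on some computed cases of the class; for further cases it may hold less often.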